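Student: How high is the barrier of this step, and which number should I quote for it?

Tutor: Let us begin with what sits on the reacting atoms in `O=C[C:1]([O:7][CH2:4][CH:6]=[CH2:3])=[CH2:8]>>O=C[C:1](=[O:7])[CH2:8][CH2:3][CH:6]=[CH2:4]`. C1 carries a formyl group and is double-bonded to the methylene end C8. C1 also carries O7, and O7 is bonded to C4 of the allyl group, whose double bond is C6-C3.

As drawn, from left to right, this step is a Claisen-type [3,3]-sigmatropic rearrangement of an allyl vinyl or allyl aryl ether, sulfide or amine.

Comparing the two sides, C8-C3 forms and O7-C4 breaks. C1-O7 rises to a double bond and C8-C1 drops to a single bond. Along the allyl part, C4-C6 rises to a double bond and C6-C3 drops to a single bond. The reacting atoms form a ring of six atoms, and the transition state here is a boat.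

The forecaster mistakenly reasoned that the oxygen lone pair would push into the formyl group in the reactant, and that this conjugation would be gone in the product; in fact O7 and the formyl group are cross-conjugated, and the lone pair pushes toward C8. The forecaster judged that two carbonyls side by side would be somewhat destabilized, so the reaction should release less energy than the parent rearrangement. A boat should cost extra over the chair of the parent through eclipsing along the forming and breaking bonds. The forecaster reasoned that the formyl group on C1 would assist slightly, and that the loss of the supposed conjugation would largely cancel this help. The forecaster expected some conformational reorganization on the way from the lowest reactant conformer to the boat.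

Now for the calculation. What follows is electronic energy at ωB97M-V/def2-TZVP on geometries from B3LYP-D3(BJ)/def2-SVP in the gas phase wherever nothing else is named, with each barrier counted from the reactant at its lowest located minimum. The saddle point stands at a barrier of 35.9 kcal/mol in electronic energy above the reactant at its lowest located minimum at ωB97M-V/def2-TZVP//B3LYP-D3(BJ)/def2-SVP in the gas phase. The blind forecast of 33.0 kcal/mol for the barrier in electronic energy above the reactant at its lowest located minimum at ωB97M-V/def2-TZVP//B3LYP-D3(BJ)/def2-SVP in the gas phase was 2.9 kcal/mol too low.

That is only the bare electronic energy. Zero-point energy is the vibrational energy a molecule keeps even in its lowest vibrational state. Adding that term gives a barrier of 34.6 kcal/mol in electronic energy with zero-point energy above the reactant at its lowest located minimum at ωB97M-V/def2-TZVP//B3LYP-D3(BJ)/def2-SVP in the gas phase. Next comes a barrier of 34.2 kcal/mol in enthalpy above the reactant at its lowest located minimum at ωB97M-V/def2-TZVP//B3LYP-D3(BJ)/def2-SVP in the gas phase. The usual free-energy treatment arrives at a barrier of 35.3 kcal/mol in free energy (harmonic, 1 atm) above the reactant at its lowest located minimum at ωB97M-V/def2-TZVP//B3LYP-D3(BJ)/def2-SVP in the gas phase. Another handling of the low modes yields a barrier of 35.2 kcal/mol in free energy (low modes after Grimme, 1 atm) above the reactant at its lowest located minimum at ωB97M-V/def2-TZVP//B3LYP-D3(BJ)/def2-SVP in the gas phase. The other standard state gives a barrier of 35.3 kcal/mol in free energy (harmonic, 1 M) above the reactant at its lowest located minimum at ωB97M-V/def2-TZVP//B3LYP-D3(BJ)/def2-SVP in the gas phase. Its counterpart with the low modes handled differently stands at a barrier of 35.2 kcal/mol in free energy (low modes after Grimme, 1 M) above the reactant at its lowest located minimum at ωB97M-V/def2-TZVP//B3LYP-D3(BJ)/def2-SVP in the gas phase.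

Every barrier so far starts from the reactant at its lowest located minimum. The path has a starting point of its own, and counting from there gives a barrier of 35.2 kcal/mol in electronic energy above the minimum at the reactant end of the path at ωB97M-V/def2-TZVP//B3LYP-D3(BJ)/def2-SVP in the gas phase.

Where does the step lead? The path ends with a reaction energy in electronic energy between the minima at the two ends of the path at ωB97M-V/def2-TZVP//B3LYP-D3(BJ)/def2-SVP in the gas phase that comes to -15.9 kcal/mol. The geometry method has a reaction energy in electronic energy between the minima at the two ends of the path at B3LYP-D3(BJ)/def2-SVP in the gas phase that comes to -14.8 kcal/mol. The calculation also gives a reaction energy in electronic energy between the separate, relaxed molecules of the two sides at ωB97M-V/def2-TZVP//B3LYP-D3(BJ)/def2-SVP in the gas phase that comes to -16.0 kcal/mol. The blind forecast of -14.0 kcal/mol for the reaction energy in electronic energy between the separate, relaxed molecules of the two sides at ωB97M-V/def2-TZVP//B3LYP-D3(BJ)/def2-SVP in the gas phase was 2.0 kcal/mol too high, which counts as a hit.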